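Which groups sit on the reacting atoms? The step as drawn is `Cc1ccc([C:4](/[CH:3]=[CH:8]\[CH:1]=[CH2:6])=[O:2])cc1>>Cc1ccc([C:4]2=[CH:3][CH:8]=[CH:1][CH2:6][O:2]2)cc1`.

As drawn, from left to right, this step is a 6 pi electrocyclic ring closure.

What does the reactant carry at its reacting atoms? C4 is a carbonyl carbon: it holds O2 by a double bond, the chain atom C3 by a single bond, and an aromatic ring with a methyl group para to C4. That aryl group is the one substituent on the reacting atoms; everything else there is hydrogen. C3, C8 and C1 carry one hydrogen each, and C6 is a methylene end with two.

How are these atoms linked? From O2 the chain runs through C4, C3, C8 and C1 to C6, with a double bond between C3 and C8 and another between C1 and C6. As drawn, C4 and C1 stand cis across the double bond between C3 and C8. The two ends of the chain are O2 and C6, and in the reactant these two atoms share no bond.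

Which bonds change? C6-O2 forms, and it is the one new bond between atoms that were apart. C4-O2 drops to a single bond. C8-C3 drops to a single bond, and C6-C1 drops to a single bond as well. C1-C8 rises to a double bond, and C3-C4 rises to a double bond. No bond breaks, no hydrogen changes its atom, and no bond of the aryl ring or its methyl group changes.

What is new in the product? It holds a six-membered ring of five carbons and one oxygen. O2 is now a ring oxygen with two single bonds, flanked by C4, which keeps the aryl group, and by the methylene carbon C6.

Both barriers count from the reactant at its lowest located minimum, at B3LYP-D3(BJ)/def2-SVP, with geometries and harmonic frequencies of that level, as an ideal gas at 298.15 K and 1 atm; in this class one molecule passes through the saddle point. The Gibbs free energy of activation is the electronic barrier plus the changes in zero-point energy and thermal enthalpy, plus the entropy term, which is minus the temperature times the change in entropy. A correction of +0.6 kcal/mol leads from 21.8 kcal/mol in electronic energy to 22.4 kcal/mol in free energy. One molecule keeps its translation and nearly all its rotation: the entropy term alone comes to +1.6 kcal/mol. In the 173 reactions counted for this class the median correction is +0.8 kcal/mol, four in five from 0.0 kcal/mol to +1.3 kcal/mol; here it lies inside that range. For a further reaction of the class: its electronic barrier plus 0.8 kcal/mol, margin 0.8 kcal/mol: enough in at least four of five counted reactions. 21.8 kcal/mol plus 0.8 kcal/mol makes 22.6 kcal/mol; computed: 22.4 kcal/mol; the gap, 0.2 kcal/mol, lies inside the margin.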